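Two bonds change hands in `Fc1c[cH:4][cH:10][cH:2][c:8]1[O:3][CH2:1][CH:5]=[CH2:7]>>FC1=C[CH:4]=[CH:10][C@@H:2]([CH2:7][CH:5]=[CH2:1])[C:8]1=[O:3]`. As drawn, the reactant is an allyl aryl ether with a fluorine next to the ether carbon of its six-membered ring, and the product is a cyclohexadienone that carries the allyl group on the ring carbon beside the carbonyl group. C2-C7 forms and O3-C1 breaks.

In e, and in the order reactant end of the path, transition state, product end, the labelled atoms bear these IAO charges, at B3LYP-D3(BJ)/def2-SVP: C2 -0.20, -0.16, -0.16; C8 0.17, 0.25, 0.33; O3 -0.32, -0.44, -0.40; C1 -0.04, -0.17, -0.29; C5 -0.14, -0.16, -0.12; C7 -0.28, -0.20, -0.22; C10 -0.14, -0.15, -0.12; C4 -0.15, -0.15, -0.15.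

O3 is the ether oxygen of the reactant and the carbonyl oxygen of the product, and C1 is the methylene carbon bonded to it in the reactant, which ends as the terminal alkene carbon of the allyl group. In the calculation, on the way to the transition state C1 and O3 have become more negative by 0.13 e and 0.12 e: the two largest such shifts among the labelled atoms.

Bond by bond, the Wiberg order (IAO basis, at B3LYP-D3(BJ)/def2-SVP) at the reactant end of the path, the transition state, the product end: C2-C7 0.00, 0.34, 0.94; O3-C1 0.94, 0.23, 0.00; C8-O3 1.07, 1.49, 1.80; C1-C5 1.02, 1.55, 1.97; C2-C8 1.39, 1.17, 0.96; C5-C7 1.97, 1.42, 1.03; C2-C10 1.41, 1.27, 1.03; C10-C4 1.45, 1.57, 1.81.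

O3-C1 is the bond between the ether oxygen and the allyl methylene group; C2-C7 joins the ring carbon beside the ether carbon to the terminal alkene carbon of the reactant's allyl group. According to the computed bond orders, at the transition state O3-C1, which breaks, has gone through 76% of its change in bond order, the most among the bonds that form or break, and C2-C7, which forms, through 36%, the least.

The synchronicity at the transition state is 0.65: it is counted only over the bonds that form or break (C2-C7 and O3-C1), not over those that only change their order, and 1 would mean that all of them have gone through the same share of their change in bond order.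

C2-C7 makes up 58% of the stretching of the two forming and breaking bonds in the transition state's imaginary mode (327i cm-1): the largest share.

At C1 the bond to the oxygen and the bond to the central allyl carbon C5 meet, and at O3 the bond to the allyl group and the bond to the ring carbon C8. Added up over the changing bonds that end at one atom, the Wiberg orders at the reactant end of the path, at the transition state and at the product end come to: C1 (O3-C1 and C1-C5): 1.96, 1.78, 1.97, lowest at the transition state; O3 (O3-C1 and C8-O3): 2.01, 1.72, 1.80, at the transition state neither lowest nor highest by as much as 0.10.

With six of the labelled atoms in a boat-shaped ring at the transition state, the step from the allyl ether to the dienone has a 43.8 kcal/mol barrier in electronic energy above the reactant at its lowest located minimum at ωB97M-V/def2-TZVP//B3LYP-D3(BJ)/def2-SVP in the gas phase.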